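Let us begin at the board with what the forecaster could see: the two structures, the bonds that change, the level and the medium. It could see no number from the calculation. We write the step as `c1(ccccc1)C#Cc1ccc([CH:7]=[O:10])s1.[CH:9](=[CH:5]\C)/[N:2]1CCC[C@H]1C(=O)[OH:8]>>C1/[N+:2]([C@H](C(=O)[O-:8])CC1)=[CH:9]\[C@H:5]([C@H:7](c1sc(C#Cc2ccccc2)cc1)[OH:10])C`.

The change drawn is an addition of a proline enamine to an aldehyde.

On the left, C7 is the aldehyde carbon on the thiophene ring and O10 is its oxygen. C5 and C9 are the two alkene carbons of the enamine, with N2 on C9, and H8 is the acid hydrogen on O8. Between the two sides, C7-C5 forms, O10-H8 forms and H8-O8 breaks. C9-C5 falls to a single bond, N2-C9 becomes a double bond, and O10-C7 becomes a single bond. In the product, N2 carries a positive formal charge and O8 a negative one.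

The forecaster pictured one compact cyclic event. It reasoned that conjugation with the thiophene ring would make the aldehyde less electrophilic, and that the methyl group on C5 would hinder the attack. Both effects should raise the barrier. The weak contact of H8 with O10 should activate the carbonyl strongly, and dispersion between the two large partners should help as well. Charge separation would find poor support in the gas phase. The forecaster argued that the proton transfer would largely neutralise the growing alkoxide. It concluded that these gains would offset much of the intrinsic cost of the step.

For the proton, the forecaster reasoned that O10 would become much more basic as C7-C5 shortens. The carboxylate was thought to be the weaker base. The forecaster argued that its poor stabilisation in the gas phase would keep H8 from moving entirely to O10. The proton should therefore sit close to the middle of the two oxygens, slightly nearer O8.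

Now we turn to the numbers.

Both geometries and energies were produced by OrbMol v2, a neural network potential.

For what comes next, energies are gas-phase electronic energy, measured from the separate molecules.

How high is the step? The calculation gives a 5.2 kcal/mol barrier. The path began from one initial conformer.

The blind guess of 5.0 kcal/mol for the barrier came out 0.2 kcal/mol too low.

For the two sides of the step we have a -7.3 kcal/mol reaction energy between the separated, relaxed molecules of the two sides.

Next comes the structure of the saddle point. The new carbon-carbon bond appears as C7-C5 at 1.91 Å at the saddle point, and the product has a C7-C5 separation of 1.57 Å at the path's product end.

The bond orders are Wiberg values, computed with GFN2-xTB.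

The saddle point has C7-C5 with a bond order of 0.48 at the transition state, alongside O10-H8 with a bond order of 0.24 and H8-O8 with a bond order of 0.60. Beside these stand C9-C5 with a bond order of 1.30, N2-C9 with a bond order of 1.46 and O10-C7 with a bond order of 1.35.

Where is H8? We take each oxygen in turn. On the side of O10, the product has O10-H8 measuring 0.99 Å at the path's end, and the saddle point has O10-H8 of length 1.38 Å in the transition structure.

The forecast of 1.25 Å for O10-H8 ended up 0.13 Å too short.

On the side of O8, the reactant has an H8-O8 separation of 0.98 Å at the path's start, and the saddle point has H8-O8 of length 1.07 Å in the transition structure.

The forecast of 1.19 Å for H8-O8 turned out 0.12 Å too long. The potential stands in for ωB97M-V in def2-TZVPD. The energy of the saddle point was lowered by three tenths of a kcal/mol, to match DFT on steps of this kind. The electronic energies include no zero-point energy, and a hydrogen moves in this step.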